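`O=c1o[cH:9][c:8](-c2ccccc2)[cH:5][cH:3]1.C[C:6]#[CH:7]>>C[C:6]1=[CH:7][C@@H:9]2OC(=O)[C@H:3]1[CH:5]=[C:8]2c1ccccc1`

`O=c1o[cH:9][c:8](-c2ccccc2)[cH:5][cH:3]1.FC(F)(F)[C:6]#[CH:7]>>O=C1O[C@@H:9]2[C:8](c3ccccc3)=[CH:5][C@H:3]1[C:6](C(F)(F)F)=[CH:7]2`

One class holds both reactions shown: taken from left to right as drawn, either one is a Diels-Alder reaction of a 2-pyrone with an alkyne.

The methyl member and the trifluoromethyl member start from one and the same pyrone, `O=c1[cH:3][cH:5][c:8](-c2ccccc2)[cH:9]o1`, with its phenyl group on C8. On the left-hand side of each reaction stand two separate molecules: this pyrone and an alkyne whose end carbon C7 carries a hydrogen and whose inner carbon C6 carries the group that differs. On the right-hand side of each stands one molecule, a bridged bicycle. Its six-membered carbon ring runs C3, C5, C8, C9, C7, C6, and the ring oxygen and the carbonyl carbon of the pyrone span C3 and C9 as a two-atom bridge.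

The right-hand side has two bonds that the left-hand side lacks: C3-C6 and C9-C7, each a new single bond. No link between two atoms is gone, but the drawn bonds between some atoms change. C6-C7, a triple bond on the left, is a double bond on the right. C3-C5 drops to a single bond, C8-C9 drops to a single bond, and C5-C8 rises to a double bond.

The one group that changes is the substituent on C6: a methyl group in the methyl member, a trifluoromethyl group in the trifluoromethyl member. On the left it sits on the alkyne carbon C6. On the right it sits on the ring carbon C6, which is bonded to C3 and C7, so on both sides it stands directly on an atom whose bonds change.

A difference of 1.0 kcal/mol or less is too close to call; above that, the lower reaction energy is the more negative or less positive one; only the level changes; the reaction energies stay electronic and in the gas phase; the structures of reactants and products were optimised once, at B3LYP-D3(BJ)/def2-SVP, and both levels use them; either member's reaction energy is a difference between the separate, relaxed molecules of the two sides: right-hand side less left-hand side.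

For the reaction energy at B3LYP-D3(BJ)/def2-SVP the calculation returns -38.7 kcal/mol for the methyl member and -46.4 kcal/mol for the trifluoromethyl member; the difference comes to 7.7 kcal/mol, and the lower value belongs to the trifluoromethyl member.

At ωB97M-V/def2-TZVP the methyl member shows a reaction energy of -40.5 kcal/mol, the trifluoromethyl member one of -47.9 kcal/mol, so that the trifluoromethyl member lies 7.4 kcal/mol lower.

The difference, the trifluoromethyl member's reaction energy less the methyl member's, is what a formal exchange would cost or give: the trifluoromethyl member's reaction forwards together with the methyl member's backwards.

The shifts from B3LYP-D3(BJ)/def2-SVP to ωB97M-V/def2-TZVP are -1.8 kcal/mol (the methyl member) and -1.5 kcal/mol (the trifluoromethyl member); the difference was -7.7 kcal/mol and becomes -7.4 kcal/mol: a change of 0.3 kcal/mol.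

From 320 reactions of this class 550 pairs were formed and counted: signs aside, the median is 2.0 kcal/mol for a reaction energy's shift and 0.4 kcal/mol for a difference's change, and 0.9 kcal/mol bounds the change in eight pairs out of ten; for the 430 pairs that can be ranked at B3LYP-D3(BJ)/def2-SVP, the ranking at ωB97M-V/def2-TZVP is the same in 405, reversed in none and too close to call in 25; the pairs counted for the class include this pair.

Given a further pair from this class, the difference at ωB97M-V/def2-TZVP can be put equal to the one at B3LYP-D3(BJ)/def2-SVP, a rule that is off by 0.9 kcal/mol or less eight times out of ten; the lower member stays the lower in 405 of 430 pairs that can be ranked; single reaction energies are shifted at least twice as much, 2.0 kcal/mol against 0.4 kcal/mol in the median; the counts compare one setting with the other and give no verdict on either level.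

This pair: a change of 0.3 kcal/mol in the difference, within the 0.9 kcal/mol that covers eight pairs in ten; and the trifluoromethyl member keeps the lower reaction energy from B3LYP-D3(BJ)/def2-SVP to ωB97M-V/def2-TZVP.

How often such an estimate holds was counted on some computed cases of the class; for further cases it may hold less often.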